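`CC(=O)[CH:8]=[N+:2]=[N-:4].CS(=O)(=O)[C:5]#[N:1]`

The one position that changes in this set is C8, the carbon of the diazo unit, and four groups are tried on it: acetyl, methyl, hydrogen and methoxycarbonyl. Everything else stays the same, including the partner, a nitrile with a methylsulfonyl group on its carbon, `CS(=O)(=O)C#N`. As someone who makes molecules, I like to have the drawing in front of me. Here is the acetyl member with its reacting atoms numbered: `CC(=O)[CH:8]=[N+:2]=[N-:4].CS(=O)(=O)[C:5]#[N:1]>>CC(=O)[C@H:8]1[N:2]=[N:4][N:1]=[C:5]1S(C)(=O)=O`.

Walk along it. C8 carries the acetyl group and one hydrogen and is joined to N2, the middle nitrogen, which bears the formal plus charge. N2 is joined to N4, the end nitrogen, which bears the formal minus charge. In the nitrile, C5 carries the sulfonyl group and is triple-bonded to N1. Two bonds form: C8-C5 and N4-N1. No bond breaks. C8-N2 drops to a single bond, and C5-N1 drops to a double bond. What comes out is a ring of five atoms, C8, N2, N4, N1 and C5, with the sulfonyl group on C5 and the acetyl group on C8, which keeps its hydrogen. The product has a double bond between N2 and N4 and another between N1 and C5.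

The other three run the same way, with the same labels: `CC=[N+]=[N-]` gives `C[C@H]1N=NN=C1S(C)(=O)=O`, `C=[N+]=[N-]` gives `CS(=O)(=O)C1=NN=NC1`, and `COC(=O)C=[N+]=[N-]` gives `COC(=O)[C@H]1N=NN=C1S(C)(=O)=O`. In all four, the reacting atoms form a ring of five atoms at the transition state.

The varied group sits right on C8, one end of the diazo unit, with N4 at the other end. As drawn, the four fall into two pairs. In the acetyl and methoxycarbonyl members a carbonyl carbon is bonded straight to C8, and the two differ beyond that carbonyl: it bears a methyl group in the acetyl member and an oxygen carrying a methyl group in the methoxycarbonyl member. In the methyl and hydrogen members C8 has no carbonyl next to it, just a plain methyl group in one and a second hydrogen in the other. In the calculation the transition state of the acetyl member is s-cis, and that of the methoxycarbonyl member too.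

That leaves the questions I care about. How high is the climb for each group? Does the grouping from the drawings show up in the climbs? And which other quantity moves from member to member along with them?

What follows is electronic energy at ωB97M-V/def2-TZVP on geometries from B3LYP-D3(BJ)/def2-SVP in the gas phase wherever nothing else is named, with each barrier counted from the separated molecules. The calculation arranges the four members, in rising order of the barrier in electronic energy above the separated molecules at ωB97M-V/def2-TZVP//B3LYP-D3(BJ)/def2-SVP in the gas phase: the methyl member, 2.1 kcal/mol; the hydrogen member, 4.9 kcal/mol; the methoxycarbonyl member, 11.8 kcal/mol, and the acetyl member, 12.0 kcal/mol, about the same. Between them the set covers a range of 9.9 kcal/mol between the lowest and the highest value of the barrier in electronic energy above the separated molecules at ωB97M-V/def2-TZVP//B3LYP-D3(BJ)/def2-SVP in the gas phase in the series.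

The first thing to set beside these climbs is what the whole reaction is worth, from the two starting molecules to the ring. For the ring closure, the calculation arranges the members, in rising order of the reaction energy in electronic energy between the separate, relaxed molecules of the two sides at ωB97M-V/def2-TZVP//B3LYP-D3(BJ)/def2-SVP in the gas phase: the methyl member, -28.6 kcal/mol; the hydrogen member, -25.5 kcal/mol; the methoxycarbonyl member, -14.2 kcal/mol, and the acetyl member, -13.8 kcal/mol, about the same. Does the reaction energy go along with the barrier here?

Among the four members, in every pair that differs in both, the lower barrier in electronic energy above the separated molecules at ωB97M-V/def2-TZVP//B3LYP-D3(BJ)/def2-SVP in the gas phase goes with the lower reaction energy between the separate, relaxed molecules of the two sides.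

Next come the transition states themselves. By bond order is meant the Wiberg bond order in the IAO basis, by charge the IAO charge, at B3LYP-D3(BJ)/def2-SVP. In the calculation, the transition state is early in all four members. Which of the two new bonds has come further at that point, C8-C5 or N4-N1? At the transition state of the acetyl member, C8-C5 is further along than N4-N1, and C8-C5 is further along than N4-N1 at the transition state of the methoxycarbonyl member. At the transition state of the methyl member, C8-C5 is further along than N4-N1, and at the transition state of the hydrogen member, N4-N1 is less advanced than C8-C5.

How far has each bond got in numbers? The new bond at C5 lines up in rising order of the share of its change in bond order that C8-C5 has made at the transition state: the methyl member, 37%, and the hydrogen member, 40%, about the same; the methoxycarbonyl member, 46%, and the acetyl member, 47%, about the same. On the nitrogen side of the ring, N4-N1 stands at 15% of its change in bond order at the transition state of the methyl member, and N4-N1 stands at 16% of its change in bond order at the transition state of the hydrogen member. For the two members with the carbonyl on C8, N4-N1 stands at 21% of its change in bond order at the transition state of the acetyl member, and N4-N1 stands at 21% of its change in bond order at the transition state of the methoxycarbonyl member.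

Charges are the last thing to read, one atom at a time. Start with C8, the atom that holds the group. The calculation sorts the members, in rising order of the charge on C8 at the transition state: the hydrogen member, -0.29 e; the acetyl member, -0.18 e, and the methoxycarbonyl member, -0.17 e, about the same; the methyl member, -0.13 e. Does the charge on C8 go along with the barrier?

Among the four members, in three of the five pairs that differ in both, the lower barrier in electronic energy above the separated molecules at ωB97M-V/def2-TZVP//B3LYP-D3(BJ)/def2-SVP in the gas phase goes with the less negative charge on C8 at the transition state, in the other two with the more negative: the two do not go one way together.

The nitrile atoms are next. The calculation has C5 with a charge of -0.18 e at the transition state of the methyl member and N1 with a charge of -0.30 e. Beside them stand C5 with a charge of -0.17 e at the transition state of the acetyl member and N1 with a charge of -0.31 e.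

That leaves N4, at the other end of the diazo unit from the group. For this atom the members run, in rising order of the charge on N4 at the transition state: the methyl member, -0.01 e, and the hydrogen member, 0.00 e, about the same; the methoxycarbonyl member, 0.04 e, and the acetyl member, 0.05 e, about the same. Does the charge on N4 go along with the barrier?

Among the four members, in every pair that differs in both, the lower barrier in electronic energy above the separated molecules at ωB97M-V/def2-TZVP//B3LYP-D3(BJ)/def2-SVP in the gas phase goes with the more negative charge on N4 at the transition state; in one further pair the barrier differs though that charge does not.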